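How high is the barrier for `Fc1cccc(C[S:6][O:7][CH2:9][C:3]#[CH:5])c1>>Fc1cccc(C[S@:6]([CH:5]=[C:3]=[CH2:9])=[O:7])c1`, and what does the transition state look like?

Start with what a forecaster could see: the two structures and the bonds that change. It could see no energy, no length and no bond order from the calculation. Let us read the structures as it could. On the left, a fluorinated benzene ring carries a methylene group, and that group is bonded to S6. S6 is bonded to O7, O7 to C9 and C9 to C3, and C3 is joined by a triple bond to C5. On the right, S6 still carries the methylene group, is bonded to C5 and has a double bond to O7. C5, C3 and C9 now form a chain of two double bonds. So C5-S6 forms and C9-O7 breaks. C3-C9 is drawn single on the left and double on the right, and so is O7-S6. C5-C3 is drawn triple on the left and double on the right. The atoms S6, O7, C9, C3 and C5 make up the ring of five atoms at the transition state.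

As drawn, from left to right, this step is a [2,3]-sigmatropic rearrangement of a propargylic sulfenate to an allenyl sulfoxide.

Now follow the forecaster's thinking. The forecaster reasoned that the sulfenate was labile. It thought the linear alkyne should align well with the attacking sulfur. From these two points it inferred a figure for the barrier. The forecaster expected the strong new sulfur-oxygen double bond to outweigh the cost of the allene, and it judged the step clearly exergonic. It argued that the bonding partners were heavy and soft. The forecaster concluded that the transition state should be early. It expected the carbon-oxygen bond at C9 to be moderately stretched, and it expected the new bond at C5 to be still long.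

Now to the calculation, which locates a saddle point with a single imaginary frequency of 383i cm-1. Take the bond that forms, beginning from C5-S6 measuring 1.83 Å at the product end of the path. At the transition state the optimised structure has C5-S6 measuring 2.32 Å at the transition state.

The forecast of 2.45 Å for C5-S6 came out 0.13 Å too long, which counts as a hit.

The bond that breaks starts from C9-O7 measuring 1.43 Å at the reactant end of the path. The transition state then has C9-O7 measuring 1.84 Å at the transition state. On the carbon-oxygen side, the forecast of 1.95 Å for C9-O7 came out 0.11 Å too long, which counts as a hit.

How far has each bond come at that point? For this we need a measure: bond orders are Wiberg bond orders in the IAO basis and charges are IAO charges, at B3LYP-D3(BJ)/def2-SVP. The two bonds in question carry a C5-S6 bond order of 0.39 at the transition state and a C9-O7 bond order of 0.52. C5-S6 has made 47% of its change in bond order, and C9-O7 has made 46% of its change in bond order. On average the two forming and breaking bonds stand at 46% of their change in bond order, with a synchronicity of 0.98 at the transition state. C5-S6 and C9-O7 are about equally far along at the transition state. The blind forecast that the transition state would be early does not hold: the saddle point is central.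

You may also ask how the whole ring behaves. Along the path the bonds change in one stage. The remaining bonds of the ring show a C3-C9 bond order of 1.37 at the transition state, an O7-S6 bond order of 1.12 and a C5-C3 bond order of 2.38. Within the motion across the saddle point, of the stretching of the two forming and breaking bonds in the imaginary mode, C9-O7 makes up 81%.

Look at the charges next, atom by atom. The sulfur runs from S6 with a charge of 0.33 e at the reactant end of the path to S6 with a charge of 0.64 e at the transition state. The oxygen runs from O7 with a charge of -0.50 e at the reactant end of the path to O7 with a charge of -0.63 e at the transition state.

That leaves the height of the climb, the first half of your question. Barriers are counted from the minimum at the reactant end of the path; unless something else is named they are given in free energy (harmonic, 1 atm), in the gas phase, at B3LYP-D3(BJ)/def2-TZVP//B3LYP-D3(BJ)/def2-SVP. Over the whole step the calculation arrives at a -9.1 kcal/mol reaction energy in free energy (harmonic, 1 atm) between the minima at the two ends of the path at B3LYP-D3(BJ)/def2-TZVP//B3LYP-D3(BJ)/def2-SVP in the gas phase.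

Two continuum models then test the medium. Going from the gas phase to the SMD (solvation model based on density) continuum model of acetonitrile at B3LYP-D3(BJ)/def2-SVP, in electronic energy, moves the barrier, counted from the reactant at its lowest located minimum, by 0.2 kcal/mol, which counts as about the same. Going from the gas phase to the SMD (solvation model based on density) continuum model of toluene at B3LYP-D3(BJ)/def2-SVP, in electronic energy, moves the barrier, counted from the reactant at its lowest located minimum, by 0.0 kcal/mol, which counts as about the same.

The remaining test is the choice of method. With the saddle point and the minima on both sides kept as optimised at B3LYP-D3(BJ)/def2-SVP, the barrier in free energy (harmonic, 1 atm) above the minimum at the reactant end of the path in the gas phase comes to 21.3 kcal/mol at B3LYP-D3(BJ)/def2-SVP, 23.0 kcal/mol at B3LYP/6-31G(d), 27.3 kcal/mol at M06-2X/6-311+G(d,p), 22.1 kcal/mol at PBE0-D3(BJ)/def2-SVP and 17.1 kcal/mol at B3LYP-D3(BJ)/def2-TZVP. The blind forecast of 17.0 kcal/mol for the barrier in free energy (harmonic, 1 atm) above the minimum at the reactant end of the path at B3LYP-D3(BJ)/def2-TZVP//B3LYP-D3(BJ)/def2-SVP in the gas phase came out 0.1 kcal/mol too low, which counts as a hit.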